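In the step drawn as `N#C[C:8]1=[C:9](c2ccoc2)[C@@H:4]2O[C@H:1]1[CH:2]=[CH:7]2>>N#C[C:8]#[C:9]c1ccoc1.o1[cH:4][cH:7][cH:2][cH:1]1`, the cyano group sits on C8 and a furyl ring sits on C9. C8 and C9 are joined by a double bond, and each is bonded to one bridgehead carbon: C8 to C1, C9 to C4. C1 and C4 are linked through the bridging oxygen, and each also carries one carbon of the second double bond, C2 on C1 and C7 on C4. The bonds that must break are C4-C9 and C1-C8. On the way to `N#C[C:8]#[C:9]c1ccoc1` and `[cH:2]1[cH:7][cH:4]o[cH:1]1`, C8-C9 rises to a triple bond, C4-C7 and C2-C1 rise to a double bond, and C7-C2 drops to a single bond.

The step drawn here, read from left to right, is a retro-Diels-Alder loss of an alkyne from a 7-oxanorbornadiene to a furan.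

The forecaster reasoned that six electrons would shift in a closed loop, so it expected a single concerted passage with no intermediate. The forecaster assumed that the new furan ring would make the step strongly downhill, and it concluded that the transition state should lie early, close to the reactant geometry. The forecaster reasoned that the cyano group on C8 would polarise the former alkene, and it expected C1-C8 to change before C4-C9. The forecaster judged that the weak bridge bonds and the gain of the new ring should make the loss of the alkyne easy, and that the conjugated alkyne should ease it further.

What follows is electronic energy at B3LYP-D3(BJ)/def2-SVP in the gas phase wherever nothing else is named, with each barrier counted from the minimum at the reactant end of the path. By bond order is meant the Wiberg bond order in the IAO basis, by charge the IAO charge.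

Where does the transition state lie on the path? The transition state comes at 47% of the stretch of the path in which the bonds change. At that point the eye goes to C4-C9 and C1-C8. 47% into the stretch of the path in which the bonds change, the electronic energy at B3LYP-D3(BJ)/def2-SVP in the gas phase stands at 33.6 kcal/mol above the minimum at the reactant end of the path; C4-C9 is 2.06 Å long (bond order 0.44), C1-C8 is 2.25 Å long (0.32). The blind forecast that the transition state would be early does not hold: the two breaking bonds have made 60% of their change in bond order at the transition state, on average: by that measure (under 40% early, over 60% late) it is central; where it lies on the way, in per cent of the stretch, is another measure.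

The height of the saddle point is the next matter. The calculation arrives at a barrier of 40.7 kcal/mol in electronic energy above the minimum at the reactant end of the path at ωB97M-V/def2-TZVP//B3LYP-D3(BJ)/def2-SVP in the gas phase. Next comes a barrier of 33.6 kcal/mol in electronic energy above the minimum at the reactant end of the path at B3LYP-D3(BJ)/def2-SVP in the gas phase. The blind forecast of 24.0 kcal/mol for the barrier in electronic energy above the minimum at the reactant end of the path at B3LYP-D3(BJ)/def2-SVP in the gas phase was 9.6 kcal/mol too low.

Do C1-C8 and C4-C9 change together or one after the other? The blind forecast that C1-C8 would change before C4-C9 along the path has the numbers leaning in its favour: they put C1-C8 ahead at the transition state, though not by enough on every measure for a firm call. In how many stages do the bonds change along the path? The forecast that the path would run in one stage holds: along the path the bonds change in one stage.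

Attention returns to C4-C9 and C1-C8 on the far side of the saddle point. 99% into the stretch of the path in which the bonds change, the electronic energy at B3LYP-D3(BJ)/def2-SVP in the gas phase stands at 20.9 kcal/mol above the minimum at the reactant end of the path; C4-C9 is 2.65 Å long (bond order 0.06), C1-C8 is 2.75 Å long (0.04). At 99% of that stretch the path is not yet at its end: the energy there lies 12.1 kcal/mol above the minimum at the product end of the path. The calculation gives a reaction energy of 8.8 kcal/mol in electronic energy between the minima at the two ends of the path at B3LYP-D3(BJ)/def2-SVP in the gas phase. The forecaster's guess that the step would be strongly downhill does not hold at this level: between these minima it is uphill.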